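`C=[CH:7][N+:9](=C)[C:1](=C)[NH-:5]`

The bonds at stake, N5-C7 to be made and C7-N9 to be broken, belong to the reaction `C=[CH:7][N+:9](=C)[C:1](=C)[NH-:5]>>C=[CH:7][NH:5][C:1](=C)[N:9]=C`. In this step, as in every member of its class, a carbon-nitrogen bond forms and a carbon-nitrogen bond breaks; the members are steps that start from one molecule, all from two public data sets and recomputed here. The class takes in which changing bonds share an atom and leaves out all else in a structure; in size the members go up to 9 non-hydrogen atoms. The reactant is a single open-chain molecule of seven non-hydrogen atoms, five carbons and two nitrogens, and it bears two formal charges of opposite sign. N9 carries the positive charge and has three neighbours: C7, C1 and a methylene carbon joined to it by a double bond. C7 is the inner carbon of a vinyl group, with one hydrogen and a double bond to a terminal methylene carbon, and its single bond to N9 is the one to be lost. C1 stands between the two nitrogens, bonded to N9 and N5, and carries a methylene group through a double bond. N5 carries the negative charge, one hydrogen and a single bond to C1. N5 and N9 are both attached to C1, so the two nitrogens lie two bonds apart through that carbon. In the product the new N5-C7 bond makes N5 an uncharged amine nitrogen bearing the vinyl group, its hydrogen and C1, while N9, also uncharged, is an imine nitrogen bearing C1 and the double bond to its methylene carbon. In this class one molecule passes through the saddle point; its barriers here are measured from the minimum at the reactant end of the path, at B3LYP-D3(BJ)/def2-SVP, gas phase, on that level's own geometries and harmonic frequencies. To the electronic barrier is added the change in zero-point energy, the energy that a molecule's vibrations keep even at absolute zero. The electronic barrier of this step, 22.8 kcal/mol, becomes 21.3 kcal/mol with zero-point energy: the correction amounts to -1.5 kcal/mol. 49 steps of the class are counted: their median correction is -2.2 kcal/mol, and four of five run from -3.1 kcal/mol to -1.4 kcal/mol; this step's correction lies inside that range. A margin of 0.9 kcal/mol around the electronic barrier less 2.2 kcal/mol took in at least four in five of these steps: keep it for a further step. What the median correction gives here, 20.6 kcal/mol, misses the computed 21.3 kcal/mol by 0.7 kcal/mol: inside the margin.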